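The bonds to be made and broken in `C[S@:2](=[O:7])[S:4][CH2:8]c1ccc(C(F)(F)F)cc1>>C[S:2][OH:7].FC(F)(F)c1ccc([CH:8]=[S:4])cc1` are these: H8-O7 forms, while H8-C8 and S4-S2 break. As drawn, from left to right, this step is a syn elimination of a thiosulfinate over five centres, giving a thiocarbonyl compound and a sulfenic acid.

What does the thiosulfinate `C[S@:2](=[O:7])[S:4][CH2:8]c1ccc(C(F)(F)F)cc1` carry at its reacting atoms? S2 bears a methyl group and the doubly bonded oxygen O7, and it is drawn with a defined configuration. Its remaining bond goes to S4, a divalent sulfur whose other neighbour is C8. C8 is a benzylic methylene carbon: it bears two hydrogens, one of them H8, and a benzene ring with a trifluoromethyl group in the para position.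

How are the atoms that exchange the hydrogen connected? The chain runs from C8 through S4 and S2 to O7, so H8 starts and ends on atoms at opposite ends of that chain. At the saddle point the reacting atoms form a ring of five atoms.

What is new in the two products? The sulfenic acid `C[S:2][OH:7]` has S2 bearing only the methyl group and O7, and S2-O7 drops to a single bond, with the former H8 now on O7. In the thiocarbonyl compound `FC(F)(F)c1ccc([CH:8]=[S:4])cc1`, C8-S4 rises to a double bond; S4 is terminal, and C8 now bears one hydrogen and the benzene ring beside it.

Gas phase, electronic energies, barriers from the reactant at its lowest located minimum; the geometries come from B3LYP-D3(BJ)/def2-SVP.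

This step's barrier reads 23.4 kcal/mol at M06-2X/def2-TZVP and 25.4 kcal/mol at ωB97M-V/def2-TZVP, a move by +2.0 kcal/mol. Its class, 96 steps computed alike, has a median of +2.1 kcal/mol for that change, with eight of ten from +1.8 kcal/mol to +2.2 kcal/mol: this step lies inside that span. On a next step computed alike the M06-2X/def2-TZVP barrier and the class's median together estimate the barrier that ωB97M-V/def2-TZVP would give, allowance 0.3 kcal/mol: for eight of ten or more of the counted steps the allowance was enough. With no median added, this step's two barriers, 23.4 kcal/mol and 25.4 kcal/mol, are 2.0 kcal/mol apart; the median puts the sum at 25.5 kcal/mol, a distance of 0.1 kcal/mol: within the allowance. This step is one of the 96 steps counted.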